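`N#Cc1cccc([C:1]#[N+:5][O-:6])c1.C/[CH:8]=[CH:2]/C=O>>C[C@H:8]1[C:1](c2cccc(C#N)c2)=[N:5][O:6][C@@H:2]1C=O`

`Fc1ccc([C:1]#[N+:5][O-:6])cc1.C/[CH:8]=[CH:2]/C=O>>C[C@@H:8]1[C:1](c2ccc(F)cc2)=[N:5][O:6][C@H:2]1C=O`

Taken from left to right as drawn, the one reaction is a 1,3-dipolar cycloaddition of a nitrile oxide to an alkene and so is the other.

The single change between the two structures is the phenyl ring on C1: the 3-cyanophenyl member carries a cyano group on that ring, and the 4-fluorophenyl member carries a fluorine. On the left-hand side of each reaction stand two molecules. One is the nitrile oxide, with C1 triple-bonded to N5 and O6 on N5; N5 carries a positive formal charge and O6 a negative one. The other, in both members, is an alkene with the double bond C8-C2, a methyl group on C8 and an aldehyde group on C2. On the right-hand side stands one molecule, a five-membered ring of C1, N5, O6, C2 and C8, with no formal charges. Two bonds are new there: C1-C8 forms and O6-C2 forms. C1-N5 drops to a double bond, and C8-C2 drops to a single bond. On both sides the phenyl ring stands directly on C1, an atom whose bonds change. The group that differs lies further off. In the 3-cyanophenyl member, the cyano group is on the ring carbon two ring bonds from the one joined to C1. In the 4-fluorophenyl member, the fluorine is on the ring carbon three ring bonds from it.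

Two reaction energies within 1.0 kcal/mol of each other are too close to call; otherwise the more negative one is named as the lower; gas phase and electronic energy are common to the four reaction energies; both reaction energies are defined alike: the difference between the separate, relaxed molecules of the two sides, with the left-hand side subtracted; at neither level is a structure relaxed again: reactants and products stand as optimised at B3LYP-D3(BJ)/def2-SVP.

For the reaction energy at M06-2X/def2-TZVP the calculation returns -42.0 kcal/mol for the 3-cyanophenyl member and -41.0 kcal/mol for the 4-fluorophenyl member; neither is named as the lower, since 1.0 kcal/mol is too close to call.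

At ωB97M-V/def2-TZVP, -46.4 kcal/mol is computed as the reaction energy of the 3-cyanophenyl member, -45.3 kcal/mol as that of the 4-fluorophenyl member; the 3-cyanophenyl member's reaction energy is the lower of the two, by 1.1 kcal/mol.

The 4-fluorophenyl member's reaction energy less the 3-cyanophenyl member's equals the energy of an exchange on paper, in which the 4-fluorophenyl member's reaction runs forwards and the 3-cyanophenyl member's backwards.

From M06-2X/def2-TZVP to ωB97M-V/def2-TZVP, -4.4 kcal/mol is the shift of the 3-cyanophenyl member's reaction energy and -4.3 kcal/mol that of the 4-fluorophenyl member's; the difference reads +1.0 kcal/mol at M06-2X/def2-TZVP and +1.1 kcal/mol at ωB97M-V/def2-TZVP and so changes by 0.1 kcal/mol.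

Within the class (865 counted pairs from 961 reactions), the median shift of a reaction energy is 4.3 kcal/mol in size, the median change of a difference 0.3 kcal/mol; eight in ten differences change by 0.7 kcal/mol or less; ranking is possible at M06-2X/def2-TZVP for 595 pairs: at ωB97M-V/def2-TZVP the ranking comes out the same in 561, opposite in none, too close to call in 34; this pair was itself counted.

On a further pair from this class, the difference at M06-2X/def2-TZVP serves as the estimate at ωB97M-V/def2-TZVP, to within 0.7 kcal/mol eight times out of ten; of the 595 ranked pairs the ranking survives in 561; single reaction energies are shifted at least twice as much, 4.3 kcal/mol against 0.3 kcal/mol in the median; the accuracy of either level is not what these counts test.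

The rule, applied to this pair, misses by 0.1 kcal/mol, within the 0.7 kcal/mol allowed; no ranking can be given at M06-2X/def2-TZVP; at ωB97M-V/def2-TZVP the 3-cyanophenyl member is the lower.

How often such an estimate holds was counted on some computed cases of the class; for further cases it may hold less often.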